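`C[C:3]#[N+:8][C-:1](c1ccco1)[CH:2]=[C:9](C)[CH3:5]>>C/[CH:3]=[N:8]/[C:1](c1ccco1)=[CH:2]\[C:9](C)=[CH2:5]`

`CC[C-:1]([N+:8]#[C:3]C)[CH:2]=[C:9](C)[CH3:5]>>CC[C:1](/[N:8]=[CH:3]/C)=[CH:2]/[C:9](C)=[CH2:5]`

One class holds both reactions shown: taken from left to right as drawn, either one is a [1,6] shift of hydrogen from a methyl group, cis to the dipole on the far carbon of the vinyl group, to the nitrile carbon of a C-vinyl nitrile ylide, giving a 2-azatriene.

One group distinguishes the two reactions: C1 bears a 2-furyl ring, joined through the ring carbon next to oxygen, in the 2-furyl member and an ethyl group, joined through its methylene carbon, in the ethyl member. On the left-hand side of each stands a nitrile ylide. Its nitrogen N8 carries the formal positive charge and is triple-bonded to C3, which bears a methyl group; C1, bonded to N8, carries the formal negative charge and also the vinyl carbon C2. C2 is double-bonded to C9, and C9 bears two methyl groups, one of which is the C5 methyl with H5. On the right-hand side stands a neutral azatriene. In both reactions H5-C3 forms and H5-C5 breaks. C5-C9 rises to a double bond, C2-C1 rises to a double bond, and C9-C2 drops to a single bond. The triple bond at N8 stands as a double bond on the right-hand side, and the two formal charges are gone. The changed group sits on C1 on both sides. C1 is itself an atom whose bonds change, next to N8, two bonds from C3 and three bonds from C5.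

One definition serves both members: right-hand side less left-hand side, taken between the reactant and the product, each at its lowest located minimum; lower means more negative or less positive, and a lower member is named only where the two differ by more than 1.0 kcal/mol; the same structures, those optimised in the gas phase, are used in both media; the four reaction energies are electronic energies, computed at B3LYP-D3(BJ)/def2-SVP. Taken in the gas phase, the reaction energy is -20.5 kcal/mol in the 2-furyl member's case and -21.8 kcal/mol in the ethyl member's, so that the ethyl member lies 1.3 kcal/mol lower. The 2-furyl member's reaction energy in a conductor-like polarizable continuum model of toluene amounts to -20.6 kcal/mol, the ethyl member's to -21.6 kcal/mol: a difference of 1.0 kcal/mol, too close to call. The ethyl member's reaction energy less the 2-furyl member's equals the energy of an exchange on paper, in which the ethyl member's reaction runs forwards and the 2-furyl member's backwards. From the gas phase to the conductor-like model of toluene, -0.1 kcal/mol is the shift of the 2-furyl member's reaction energy and +0.2 kcal/mol that of the ethyl member's; the difference was -1.3 kcal/mol and becomes -1.0 kcal/mol: a change of 0.3 kcal/mol. In this class, where 123 pairs of 113 reactions are counted, a pair's difference changes by a median of 0.2 kcal/mol, against 0.2 kcal/mol for a reaction energy alone, both as sizes; in eight pairs out of ten the change is 0.3 kcal/mol or less; 88 pairs can be ranked in the gas phase, and in the conductor-like model of toluene the ranking is unchanged in 82, reversed in none and lost, as too close, in 6; the pairs counted for the class include this pair. If a pair is a new one of this class, take the difference in the conductor-like model of toluene to be its value in the gas phase: within 0.3 kcal/mol of that value eight times out of ten; in 82 of the 88 ranked pairs the lower member stays the same; single reaction energies are shifted no more than differences in this class: 0.2 kcal/mol against 0.2 kcal/mol in the median; what is measured is the change of medium, not the error of the continuum model. Held against that rule, this pair's difference changes by 0.3 kcal/mol, within the rule's 0.3 kcal/mol; the ethyl member lies lower in the gas phase, while in the conductor-like model of toluene no lower member can be named.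

How often such an estimate holds was counted on some computed cases of the class; for further cases it may hold less often.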